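`Cl[C:9]#[N+:2][O-:4].CO/[CH:6]=[CH:3]/C=O`

Two bonds have to be made here: C9-C6 forms and O4-C3 forms. Nothing is broken outright. What else has to give way can be read off the drawings: C9-N2 drops to a double bond and C6-C3 drops to a single bond. The partners are `Cl[C:9]#[N+:2][O-:4]`, a chain of chlorine, C9, N2 and O4 with a positive formal charge on N2 and a negative one on O4, and `CO/[CH:6]=[CH:3]/C=O`, whose alkene carbon C6 bears the methoxy group and whose C3 bears the aldehyde group. The product is `CO[C@H:6]1[C:9](Cl)=[N:2][O:4][C@@H:3]1C=O`. As drawn, it holds a ring of five members, in which C6 is joined to C9 and C3 to O4.

At the saddle point the reacting atoms form a ring of five atoms, and the aldehyde's carbonyl group is s-cis to the reacting C6-C3 double bond. What has to be known before any height is quoted? Where the geometries come from, what kind of energy is meant, and where the count starts. On these points, what follows is electronic energy at B3LYP-D3(BJ)/def2-SVP in the gas phase wherever nothing else is named, with each barrier counted from the separated molecules. The saddle point and the minima on both sides were optimised at that level; every other level named below is a single point on those structures.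

How high is the climb at the geometry's own level? The optimised structures yield a barrier in electronic energy above the separated molecules at B3LYP-D3(BJ)/def2-SVP in the gas phase that comes to 7.3 kcal/mol. And what lies on the far side? The ring closure comes with a -38.9 kcal/mol reaction energy in electronic energy between the separate, relaxed molecules of the two sides at B3LYP-D3(BJ)/def2-SVP in the gas phase.

A sceptic now asks how firmly that height is tied to the level. Take the other small basis set, with the dispersion term kept. The single points give a barrier in electronic energy above the separated molecules at B3LYP-D3(BJ)/6-31G(d)//B3LYP-D3(BJ)/def2-SVP in the gas phase that comes to 4.7 kcal/mol. Against the starting level, in electronic energy in the gas phase, the change from B3LYP-D3(BJ)/def2-SVP to B3LYP-D3(BJ)/6-31G(d)//B3LYP-D3(BJ)/def2-SVP lowers the barrier, counted from the separated molecules, by 2.5 kcal/mol. The reaction energy there is a -44.6 kcal/mol reaction energy in electronic energy between the separate, relaxed molecules of the two sides at B3LYP-D3(BJ)/6-31G(d)//B3LYP-D3(BJ)/def2-SVP in the gas phase.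

What does that same basis set say once the dispersion term is left out? The answer is a barrier in electronic energy above the separated molecules at B3LYP/6-31G(d)//B3LYP-D3(BJ)/def2-SVP in the gas phase that comes to 12.0 kcal/mol. Here in electronic energy in the gas phase, the change from B3LYP-D3(BJ)/def2-SVP to B3LYP/6-31G(d)//B3LYP-D3(BJ)/def2-SVP raises the barrier, counted from the separated molecules, by 4.7 kcal/mol. Beside it stands a -37.7 kcal/mol reaction energy in electronic energy between the separate, relaxed molecules of the two sides at B3LYP/6-31G(d)//B3LYP-D3(BJ)/def2-SVP in the gas phase.

Next comes the triple-zeta basis set. What does it make of the same structures? One finds a barrier in electronic energy above the separated molecules at B3LYP-D3(BJ)/def2-TZVP//B3LYP-D3(BJ)/def2-SVP in the gas phase that comes to 10.8 kcal/mol, and in electronic energy in the gas phase, the change from B3LYP-D3(BJ)/def2-SVP to B3LYP-D3(BJ)/def2-TZVP//B3LYP-D3(BJ)/def2-SVP raises the barrier, counted from the separated molecules, by 3.5 kcal/mol. The two sides are then separated by a -34.9 kcal/mol reaction energy in electronic energy between the separate, relaxed molecules of the two sides at B3LYP-D3(BJ)/def2-TZVP//B3LYP-D3(BJ)/def2-SVP in the gas phase.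

One level is left, with another functional on the triple-zeta basis set. Its single points return a barrier in electronic energy above the separated molecules at M06-2X/def2-TZVP//B3LYP-D3(BJ)/def2-SVP in the gas phase that comes to 16.6 kcal/mol. The product side comes out as a -43.2 kcal/mol reaction energy in electronic energy between the separate, relaxed molecules of the two sides at M06-2X/def2-TZVP//B3LYP-D3(BJ)/def2-SVP in the gas phase. How large is the distance from the geometry's own level? For this last pair, in electronic energy in the gas phase, the change from B3LYP-D3(BJ)/def2-SVP to M06-2X/def2-TZVP//B3LYP-D3(BJ)/def2-SVP raises the barrier, counted from the separated molecules, by 9.3 kcal/mol.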